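The forecaster had the drawn structures, the list of bonds that change, and the method to be used. It had no energy, no distance and no bond order from any calculation.

The reactant is `C=[C:1]([NH:8]C)[CH:6](C)[C:5]#N`. The vinylic carbon C1 carries the methylamino nitrogen N8. Next to C1 is the saturated carbon C6, which bears a methyl group and is bonded to the cyano carbon C5. The products are `C=[C:1]=[CH:6]C` and `C[NH:8][C:5]#N`. Setting the two sides next to each other, the cyano group has changed its place of attachment. N8-C5 forms. C6-C5 breaks. N8-C1 breaks. C6-C1, drawn single in the reactant, rises to a double bond in the allene product. The reacting atoms C1, C6, C5 and N8 make a ring of four at the saddle point.

The forecaster reasoned that a four-membered cyclic transition state is an unfavourable arrangement for ordinary sigma bonds, so the barrier should be high. It argued that the cyano group could accept the nitrogen lone pair into its in-plane pi system, and that this should soften the cost. The forecaster thought the lone pair on nitrogen would feed the developing allene pi bond, and that the methyl group on C6 would help as well. The forecaster judged that neither aid could make the barrier small, but that the cyano group as a good migrating group should keep it from being prohibitive. The forecaster reasoned that two strong sigma bonds are given up for one sigma bond and one weak cumulated pi bond, so the transition state should look like the products. Both breaking bonds were therefore expected to be long, with C6-C5 expected to be the more stretched of the two. The guess on position was a late transition state.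

The RGD1 data set reports no path followed from this saddle point at a DFT level; it assigned the saddle point to this reaction with a trained classifier. The saddle point and the energies are the set's: electronic energies at B3LYP-D3/TZVP in the gas phase, each side as the set optimised it, each molecule on its own. Ours, at B3LYP-D3(BJ)/def2-SVP on the set's geometries, are the bond orders (Wiberg, IAO basis) and the IAO charges.

The geometry comes before the energies. The four-membered ring at the saddle point shows 1.48 Å for N8-C5 and 1.73 Å for C6-C5 and 2.11 Å for N8-C1 at the transition state. The bond orders put a second scale on the same picture: the calculation gives N8-C5 with a bond order of 0.89, C6-C5 with a bond order of 0.62 and N8-C1 with a bond order of 0.37. For the bond that becomes part of the allene, the calculation gives C6-C1 with a bond order of 1.24. On the two breaking bonds: the bond order of N8-C1 at the transition state, 0.37, is smaller than that of C6-C5, 0.62. Expressed as shares of each bond's change, N8-C5 has made 74% of its change in bond order at the transition state, and C6-C5 has made 39% of its change in bond order. For the carbon-nitrogen bond that is given up, N8-C1 has made 67% of its change in bond order. Averaged over the ring, the three forming and breaking bonds have made 60% of their change in bond order on average.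

The charges at the four ring atoms come out as -0.30 e on N8, 0.16 e on C5 and -0.20 e on C6. The remaining ring atom carries 0.13 e on C1.

Now the energies. The calculation gives a barrier of 89.3 kcal/mol above the reactant. For the whole step it gives a reaction energy of 37.9 kcal/mol. For the way back it gives a 51.4 kcal/mol reverse barrier above the separate products.

That leaves the four items of the forecast, taken one at a time. On the height of the saddle point: the blind forecast of 58.0 kcal/mol for the barrier came out 31.3 kcal/mol too low. On the bond from C6 to the cyano carbon: the blind forecast of 2.10 Å for C6-C5 at the transition state came out 0.37 Å too long. On the bond from nitrogen to the vinylic carbon: the forecast of 1.95 Å for N8-C1 came out 0.16 Å too short. On where the saddle point sits between the two sides: the blind forecast that the transition state would be late does not hold: this is a central transition state.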